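The task is to follow the reaction `C/[CH:7]=[N+:3](/C)[O-:1].c1ccc([N:2]=[C:6]=[S:4])cc1>>C[C@H:7]1[N:3](C)[O:1]/[C:6](=[N:2]/c2ccccc2)[S:4]1` along its path from the two partners to the ring, and to say where its transition state lies and how its bonds change.

Two bonds have to be made: C7-S4 and O1-C6. C7-N3 drops to a single bond, and S4-C6 drops to a single bond as well. On the left, C7 carries a methyl group and a hydrogen and is doubly bonded to N3. N3 carries the second methyl group and O1, and the drawing gives N3 a positive and O1 a negative formal charge. N3-O1 is drawn as a single bond on both sides of the arrow. In the other partner, C6 stands between S4 and N2, with a double bond to each, and N2 carries the phenyl ring. The new bonds link C7 and O1, the two ends of the one partner, to S4 and C6 of the other. Both formal charges are absent from the product as drawn. The product holds a five-membered ring. Going round it one meets C7, N3, O1, C6 and S4, and then C7 again. N2 stands outside the ring, doubly bonded to C6 and bearing the phenyl ring.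

The step drawn here, read from left to right, is a 1,3-dipolar cycloaddition of a nitrone to an isothiocyanate. This way round at the carbon-sulfur double bond is one of several ways in which these two partners could add: at either double bond of the isothiocyanate group, and either way round at each; calculation alone does not settle which way such partners take in an experiment.

For what follows, the setting, unless another is named: electronic energy, B3LYP-D3(BJ)/def2-SVP, the gas phase, with a barrier measured from the complex of the two partners. Charges are IAO charges and bond orders are Wiberg bond orders in the IAO basis.

Two pairs of atoms matter along the path: O1 with C6, and C7 with S4. Where does the transition state lie? The transition state is reached at 48% of the stretch of the path in which the bonds change. Look at both pairs there: the point at 48% of the stretch of the path in which the bonds change has an electronic energy at B3LYP-D3(BJ)/def2-SVP in the gas phase of 17.7 kcal/mol above the complex of the two partners, with 2.85 Å for C7-S4 (bond order 0.16), 1.75 Å for O1-C6 (0.52). The climb to this point comes out as a barrier of 17.7 kcal/mol above the complex of the two partners, in electronic energy at B3LYP-D3(BJ)/def2-SVP in the gas phase. Beside it stands a barrier of 16.0 kcal/mol above the complex of the two partners, in electronic energy at ωB97M-V/def2-TZVP//B3LYP-D3(BJ)/def2-SVP in the gas phase.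

Is this transition state early or late? Early or late is judged here by the bond orders: on average the two forming bonds have come 33% of their way at the transition state (early under 40%, late over 60%), which makes it early; the place on the way, in per cent of the stretch, is a second measure. Which of the two new bonds has come further? At the transition state, O1-C6 is further along than C7-S4. Do the bonds change together or one after the other? Along the path O1-C6 changes before C7-S4. Bond by bond, O1-C6 has made half of its change by 48% of the stretch of the path in which the bonds change, and C7-S4 has made half of its change by 72% of that stretch. Along the path the bonds change in one stage.

Now turn to C7 and S4, and to O1 and C6, once more: the point at 75% of the stretch of the path in which the bonds change has an electronic energy at B3LYP-D3(BJ)/def2-SVP in the gas phase of 12.6 kcal/mol above the complex of the two partners, with 2.42 Å for C7-S4 (bond order 0.52), 1.49 Å for O1-C6 (0.84). The path goes on beyond the point at 75% of that stretch: the energy there is still 16.2 kcal/mol above the minimum at the product end of the path. The calculation gives a reaction energy of -3.6 kcal/mol between the minima at the two ends of the path, in electronic energy at B3LYP-D3(BJ)/def2-SVP in the gas phase. With the geometries unchanged, a better level, ωB97M-V/def2-TZVP, gives this step a reaction energy of -12.6 kcal/mol.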